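The reactant `CC([CH3:2])[C@H:8]1[O:6][C@H]1C` is an epoxide whose ring holds O6, C8 and a further carbon that bears a methyl group. C8 carries an isopropyl group, and C2 is one of the two methyl carbons of that group, with H2 among its hydrogens. C2 and C8 are both bonded to the central carbon of the isopropyl group, so a new bond between them closes a ring of three carbons. The product `C[C@H]([OH:6])[C@@H:8]1[CH2:2][C@H]1C` is a cyclopropane with a hydroxyl group on the neighbouring carbon. Four bonds change between the two drawings: C2-C8 forms, O6-H2 forms, C2-H2 breaks and C8-O6 breaks. The four reacting atoms make a ring of four at the transition state.

The forecaster reasoned that a hydrogen leaving an unactivated methyl carbon would find no stabilisation there, and that the receiving oxygen would be part of a ring only beginning to open. It reasoned that the tight four-centre arrangement would give poor overlap, so it expected a barrier well above those of ordinary polar reactions. The forecaster pictured H2 between C2 and O6 with both partial bonds stretched. It thought the carbon-hydrogen bond the weaker and more easily stretched of the two, so it expected C2-H2 to be further along than O6-H2.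

The energies at ωB97X-D3/def2-TZVP are electronic energies with zero-point energy in the gas phase, each side as the set optimised it: the energies and the saddle point come from the data set of Grambow, Pattanaik and Green, which checked that the motion of the imaginary mode fits the bonds that change and reports no path followed down from the saddle point. Ours, at B3LYP-D3(BJ)/def2-SVP on the set's geometries, are the bond orders (Wiberg, IAO basis), the IAO charges and any energy named at that level.

How long are the four changing bonds at the saddle point? The calculation gives 1.95 Å for C2-C8 and 1.83 Å for O6-H2 and 1.14 Å for C2-H2 and 2.25 Å for C8-O6 at the transition state. For reference, the reactant has C2-H2 at 1.09 Å in the reactant and C8-O6 at 1.42 Å. On the breaking bond to hydrogen: the blind forecast of 1.38 Å for C2-H2 at the transition state was 0.24 Å too long. On the forming bond to hydrogen: the forecast of 1.22 Å for O6-H2 was 0.61 Å too short.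

How far has each bond come? For the epoxide bond the bond orders say that C8-O6 has made 71% of its change in bond order, and at the transition state, C8-O6 is further along than C2-H2. The epoxide ring has opened further than the forecaster expected. For the two bonds to H2, C2-H2 has made 21% of its change in bond order at the transition state, and O6-H2 has made 12% of its change in bond order. On these two bonds: the blind forecast that C2-H2 would be further along than O6-H2 at the transition state has the numbers leaning in its favour: they put C2-H2 ahead, though not by enough on every measure for a firm call. For the ring closure, C2-C8 has made 29% of its change in bond order at the transition state. The charges place the change on oxygen: the calculation gives O6 with a charge of -0.42 e in the reactant and O6 with a charge of -0.69 e at the transition state. Over all four bonds, the four forming and breaking bonds have made 33% of their change in bond order on average, and the saddle point is early.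

How high is the barrier? The calculation gives a barrier above the reactant that comes to 68.8 kcal/mol. On this height: the blind forecast of 68.0 kcal/mol for the barrier was 0.8 kcal/mol too low, which counts as a hit. The two sides compare through a -0.9 kcal/mol reaction energy. For the back reaction the calculation gives a reverse barrier above the product that comes to 69.7 kcal/mol.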